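Notes to self on the carboxyl shift in `N/[CH:3]=[C:6](/N)[CH:1](O)[C:9](=O)O`, which gives `N[CH:3]([C:9](=O)O)/[C:6](N)=[CH:1]\O`.

The forecaster thought at once of a carboxyl group wandering across a three-carbon frame. That much can be read off the drawing. C9 is the carboxyl carbon and sits on C1, which also carries the hydroxyl group. C6 bears an amino group and is double-bonded to C3, which bears the other amino group. C1-C9 breaks and C9-C3 forms. In the drawn product the double bond lies between C6 and C1, and C3 is a saturated carbon with the amino group and the carboxyl group on it. The reacting atoms C1, C6, C3 and C9 form a ring of four atoms at the transition state.

Now the forecast, condensed. The forecaster reasoned that a migrating carbon group should find such a shift difficult, since it would have to bridge two ends that are not neighbours. It thought, however, that the substituents would open a polarised route. The forecaster pictured the breaking bond stretching heterolytically, with negative charge expected on the carboxyl carbon. It reasoned that the matching positive charge would spread over the three-carbon fragment, where the hydroxyl group and both amino groups should support it. The forecaster concluded that the transition state would look like an ion pair with both partial bonds stretched out, the breaking one expected to be slightly the shorter. It argued that charge separation should still cost energy without a surrounding medium, so the barrier was expected to stay below that of an unactivated alkyl shift. The forecaster judged that reactant and product should be alike in character, so that the transition state would sit in the middle of the path.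

On to the calculated geometry. At the start, the optimised structure has a C1-C9 distance of 1.53 Å at the reactant end of the path. At the saddle point the new contact shows a C9-C3 distance of 1.73 Å at the transition state. The forecast of 2.36 Å for C9-C3 is 0.63 Å longer than the calculated value. The departing bond comes with a C1-C9 distance of 1.72 Å. For this second distance, the forecast of 2.30 Å for C1-C9 is 0.58 Å longer than the calculated value.

Next question: how far have the two bonds come at that point? A convention to fix for my own later reading: by bond order is meant the Wiberg bond order in the IAO basis, by charge the IAO charge. The computed values are a bond order of 0.67 for C9-C3 at the transition state and a bond order of 0.68 for C1-C9. Counted as progress, C9-C3 has covered 71% of the way to its product bond order, whereas C1-C9 has covered 28% of the way to its product bond order. Averaging over the pair, the two forming and breaking bonds have made 50% of their change in bond order on average. As to where the saddle point lies on the path, the blind forecast that the transition state would be central holds: the transition state is central.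

Finally the energies. Convention again: energies are given in electronic energy at B3LYP-D3(BJ)/def2-SVP in the gas phase, unless something else is named, and a barrier is counted from the minimum at the reactant end of the path. The two end points are separated by a reaction energy in electronic energy between the minima at the two ends of the path at B3LYP-D3(BJ)/def2-SVP in the gas phase that comes to 1.4 kcal/mol. The climb to the four-membered saddle point is a barrier in electronic energy above the minimum at the reactant end of the path at B3LYP-D3(BJ)/def2-SVP in the gas phase that comes to 56.5 kcal/mol. On the height, the blind forecast of 38.0 kcal/mol for the barrier in electronic energy above the minimum at the reactant end of the path at B3LYP-D3(BJ)/def2-SVP in the gas phase lies 18.5 kcal/mol under the calculated value.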